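What changes between the two sides of this step, and what margin do I keep for the next one of its kind?

Start from the drawing, left side to right side: `CC(=O)c1cc[n:6][c:2]([N:1]=[N+:7]=[N-:8])c1>>CC(=O)c1cc[n:6]2[c:2](c1)[n:1][n:7][n:8]2`.

As drawn, from left to right, this step is an azide-tetrazole ring closure.

On the left stands a pyridine ring with two groups on it. The azide group sits on C2 through N1, and C2 is the ring carbon right next to the ring nitrogen N6. The acetyl group sits on a ring carbon separated from C2 by one further ring carbon. The azide group is a chain of three nitrogens, N1, N7 and N8, with a formal plus on N7 and a formal minus on N8. N8, the end of the chain, has N7 as its only neighbour. N6 carries no hydrogen and no substituent, and its two neighbours are C2 and a ring carbon.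

On the right stands a fused bicycle. A five-membered ring of four nitrogens and one carbon is joined to a six-membered ring of five carbons and one nitrogen. The two rings share C2 and N6. The right side is drawn with no formal charges. The new bond is N6-N8, which closes the ring, and no drawn bond is gone. C2-N1 and N7-N8 stand in the new ring.

The energies are electronic, in the gas phase; both levels are run on one set of geometries, from B3LYP-D3(BJ)/def2-SVP; by reaction energy is meant the difference between the reactant and the product, each at its lowest located minimum. From M06-2X/def2-TZVP to ωB97M-V/def2-TZVP this step's reaction energy goes from -2.9 kcal/mol to -5.1 kcal/mol, a shift of -2.2 kcal/mol. For this class (401 counted steps), the shift has its median at -2.4 kcal/mol; -2.9 kcal/mol to -2.2 kcal/mol holds eight of ten; this step, one of those counted, lies at the upper end of that span. Given a further step of the class, the class's rule gives its reaction energy at ωB97M-V/def2-TZVP as the one at M06-2X/def2-TZVP less 2.4 kcal/mol, with a margin of 0.5 kcal/mol, as far as that span reaches from the median; what the margin covers is the shift's spread among the counted steps, not the error of either level. For this step the rule yields -2.9 kcal/mol less 2.4 kcal/mol, that is -5.3 kcal/mol, where ωB97M-V/def2-TZVP gives -5.1 kcal/mol; the difference, 0.2 kcal/mol, is inside the margin.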